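Which bonds have to be made here, and which have to be broken, atom label by atom label? Read them off the reaction: `[F:4][C:1][F:2].CC(C)(Cl)[C:8]#[CH:9]>>CC(C)(Cl)[C:8]1=[CH:9][C@@:1]1([F:4])[F:2]`. As drawn, from left to right, this step is an addition of a singlet carbene to an alkyne (a cyclopropene forms). Two bonds have to be made, C1-C9 and C1-C8, and none has to be broken. What are the two molecules on the left? One is a lone carbon, C1, carrying F2 and F4 and bonded to nothing else. The other is an alkyne with its triple bond between C8 and C9. C9 is the terminal carbon and bears a hydrogen, while C8 bears a carbon that holds two methyl groups and a chlorine. And what do you find on the right? You have one molecule, in which C1, C8 and C9 form a three-membered ring. C9-C8 is a double bond there. C1 now has four bonds, two to fluorine and two to the ring carbons. The comparison is of electronic energies in the gas phase; reaction energies are differences between the separate, relaxed molecules of the two sides; one set of geometries, optimised at B3LYP-D3(BJ)/def2-SVP, serves both levels. This step's reaction energy is -54.9 kcal/mol at B3LYP/def2-SVP and -58.2 kcal/mol at B3LYP-D3(BJ)/def2-SVP; the shift is -3.3 kcal/mol. In this class, with 239 steps counted, the shift has a median of -4.7 kcal/mol, eight of ten from -7.8 kcal/mol to -3.3 kcal/mol; this step is among those counted and lies at the upper end of that span. With a further step of this class in hand, its reaction energy at B3LYP/def2-SVP less 4.7 kcal/mol stands for the one at B3LYP-D3(BJ)/def2-SVP, allowing 3.1 kcal/mol (how far the span above reaches from its median); the margin is on the shift between the two levels alone, not on how accurate either level is. This step by the rule: -54.9 kcal/mol less 4.7 kcal/mol comes to -59.6 kcal/mol; the value computed at B3LYP-D3(BJ)/def2-SVP is -58.2 kcal/mol, 1.4 kcal/mol away, inside the margin. This step's reaction energy is better taken from ωB97M-V/def2-TZVP, which on the same geometries gives -52.0 kcal/mol.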